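`[CH2:6]=[N+:8]=[N-:2].CCOC(=O)C[C:3]#[CH:7]>>CCOC(=O)C[C:3]1=[CH:7][N:2]=[N:8][CH2:6]1`

`C[CH:6]=[N+:8]=[N-:2].CCOC(=O)C[C:3]#[CH:7]>>CCOC(=O)C[C:3]1=[CH:7][N:2]=[N:8][C@@H:6]1C`

As drawn, from left to right, either reaction is a 1,3-dipolar cycloaddition of a diazo compound to an alkyne.

Both the hydrogen member and the methyl member use the same alkyne, an ethyl ester whose triple bond C3-C7 stands at the end of the chain: C7 carries a hydrogen, and C3 carries a methylene group joined to the ester carbonyl carbon. Both also use the same diazo unit, in which C6 is double-bonded to N8 and N8 is double-bonded to N2, with a formal positive charge on N8 and a formal negative charge on N2. In either reaction two bonds form, C6-C3 and N2-C7, and none breaks. C6-N8 drops to a single bond, and C3-C7, triple in the alkyne, is a double bond in the product. The one change is the group on C6: the hydrogen member starts from diazomethane, with two hydrogens on C6, and the methyl member from diazoethane, with one hydrogen and one methyl group there. That group sits directly on an atom that gains a bond. Each product is a five-membered ring of C3, C7, N2, N8 and C6, with the ester side chain on C3. In the methyl member's product, C6 is a stereocentre, drawn in one configuration.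

No lower barrier is named where the two lie within 1.0 kcal/mol; the two barriers have one kind of zero: the separated molecules; the barriers are told at B3LYP-D3(BJ)/def2-SVP, in the gas phase, all of them; no structure is optimised anew for the other kind of energy: geometries and harmonic frequencies are those of B3LYP-D3(BJ)/def2-SVP; for the free energies every molecule counts as an ideal gas at 1 atm and 298.15 K; the free energy, unlike the electronic energy, counts that two separate molecules give up free motion to reach one saddle point.

In electronic energy the barrier is 12.1 kcal/mol for the hydrogen member and 10.9 kcal/mol for the methyl member; the gap is 1.2 kcal/mol, and the lower barrier is the methyl member's.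

For the hydrogen member the barrier in free energy is 25.1 kcal/mol, for the methyl member it is 25.3 kcal/mol, a gap of 0.2 kcal/mol: too close to call.

The change from electronic energy to free energy moves the hydrogen member's barrier by +13.0 kcal/mol and the methyl member's by +14.4 kcal/mol; the methyl member's barrier less the hydrogen member's makes a gap of -1.2 kcal/mol before the change and of +0.2 kcal/mol after, a move of 1.4 kcal/mol.

Taking the counted pairs of the class together, 327 pairs of 313 reactions, a barrier's move has a median size of 12.8 kcal/mol, a gap's move one of 0.6 kcal/mol, and eight of ten gaps move by no more than 1.1 kcal/mol; counted over the 226 pairs whose gap is called in electronic energy: the same order in free energy in 196, the other order in none, too close to call in 30; the count holds this pair too.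

As for a further pair of this class, what the gap is in electronic energy serves as the estimate in free energy, and 1.1 kcal/mol is what eight of ten keep within; against a gap's 0.6 kcal/mol, a barrier's own median move is 12.8 kcal/mol: twice as much or more; the 1.1 kcal/mol comes from the spread of the gaps' moves and holds nothing of the error of the harmonic treatment.

With 1.4 kcal/mol, the move of this pair's gap lies beyond the 1.1 kcal/mol that eight of ten keep; and the order that is called in electronic energy cannot be called in free energy.

How often such an estimate holds was counted on some computed cases of the class; for further cases it may hold less often.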